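Start with the drawing in front of you: `COC[CH2:7][CH2:8][O:4][C:2](C)=[O:6]>>COC[CH:7]=[CH2:8].C[C:2](=[O:4])[OH:6]`. What sits on the reacting atoms? C8 is a methylene carbon that carries the ester oxygen O4, and O4 is bonded to the carbonyl carbon C2 with its oxygen O6 and a methyl group. Next door, C7 holds H7 and a methoxymethyl group. The step drawn here, read from left to right, is an ester pyrolysis (syn elimination of an acid from a carboxylic or carbonic ester). Which bonds must change? The H7-O6 bond forms, the H7-C7 bond breaks and the C8-O4 bond breaks. C7-C8 rises to a double bond, O4-C2 rises to a double bond and C2-O6 drops to a single bond. Count H7, C7, C8, O4, C2 and O6 and you have a ring of six atoms at the transition state.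

How high should the barrier be from the structures alone? The forecaster reasoned that C8 lacked alkyl groups to support a developing positive charge, which should make the elimination harder. The forecaster thought the ether oxygen would do little electronically because it could not conjugate with the new alkene. It expected the extra substitution at C7 to lower the barrier slightly all the same. And the energy of the whole step? The forecaster reasoned that the new carbon-carbon pi bond and oxygen-hydrogen bond would not fully repay the sigma bonds lost. It thought a terminal alkene would be a rather unstabilised product, and it expected a positive reaction energy.

Now for the calculation. Barriers are counted from the reactant at its lowest located minimum; unless something else is named they are given in electronic energy, in the gas phase, at ωB97M-V/def2-TZVP//B3LYP-D3(BJ)/def2-SVP. For the saddle point of this step, the calculation gives a 53.8 kcal/mol barrier in electronic energy above the reactant at its lowest located minimum at ωB97M-V/def2-TZVP//B3LYP-D3(BJ)/def2-SVP in the gas phase. The blind forecast of 44.0 kcal/mol for the barrier in electronic energy above the reactant at its lowest located minimum at ωB97M-V/def2-TZVP//B3LYP-D3(BJ)/def2-SVP in the gas phase lies 9.8 kcal/mol under the calculated value.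

Where else can you start counting? The minimum at the reactant end of the path is a starting point of its own, and from it you read a 53.4 kcal/mol barrier in electronic energy above the minimum at the reactant end of the path at ωB97M-V/def2-TZVP//B3LYP-D3(BJ)/def2-SVP in the gas phase.

What happens when you keep the geometries and change the level? With the saddle point and the minima on both sides kept as optimised at B3LYP-D3(BJ)/def2-SVP, the barrier in electronic energy above the reactant at its lowest located minimum in the gas phase comes to 50.6 kcal/mol at B3LYP-D3(BJ)/def2-SVP, 52.2 kcal/mol at B3LYP-D3(BJ)/6-31G(d), 60.3 kcal/mol at M06-2X/6-31G(d), 52.9 kcal/mol at ωB97X-D/6-311+G(d,p) and 53.8 kcal/mol at ωB97M-V/def2-TZVP. Now take the changes one at a time. Keep the functional and swap the basis set: set against B3LYP-D3(BJ)/def2-SVP, B3LYP-D3(BJ)/6-31G(d)//B3LYP-D3(BJ)/def2-SVP raises the barrier, counted from the reactant at its lowest located minimum, by 1.6 kcal/mol, both in electronic energy in the gas phase. With another functional, set against B3LYP-D3(BJ)/def2-SVP, M06-2X/6-31G(d)//B3LYP-D3(BJ)/def2-SVP raises the barrier, counted from the reactant at its lowest located minimum, by 9.7 kcal/mol, both in electronic energy in the gas phase. With a third, set against B3LYP-D3(BJ)/def2-SVP, ωB97X-D/6-311+G(d,p)//B3LYP-D3(BJ)/def2-SVP raises the barrier, counted from the reactant at its lowest located minimum, by 2.3 kcal/mol, both in electronic energy in the gas phase.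

Where does the step lead? The step costs a 14.3 kcal/mol reaction energy in electronic energy between the minima at the two ends of the path at ωB97M-V/def2-TZVP//B3LYP-D3(BJ)/def2-SVP in the gas phase. You also get a 15.0 kcal/mol reaction energy in electronic energy between the minima at the two ends of the path at B3LYP-D3(BJ)/def2-SVP in the gas phase. You finally reach a 19.5 kcal/mol reaction energy in electronic energy between the separate, relaxed molecules of the two sides at ωB97M-V/def2-TZVP//B3LYP-D3(BJ)/def2-SVP in the gas phase. The blind forecast of 12.0 kcal/mol for the reaction energy in electronic energy between the separate, relaxed molecules of the two sides at ωB97M-V/def2-TZVP//B3LYP-D3(BJ)/def2-SVP in the gas phase lies 7.5 kcal/mol under the calculated value.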